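Read outward from the reacting atoms, `C=C[NH:4][O:3][CH3:5]>>C=C[N@H+:4]([O-:3])[CH3:5]` places a vinyl group and one hydrogen on N4 and a methyl group, C5, on O3, with O3 bonded directly to N4. A carbon-nitrogen bond forms and a carbon-oxygen bond breaks: this step and the other members of its class, steps that start from one molecule, taken from two public data sets and computed anew, share this pattern of bonds. Membership goes by the changing bonds and by which of them share an atom, not by what else the molecule bears; the largest member has 10 non-hydrogen atoms. The reactant is a vinylamine with a methoxy group on its nitrogen: an open chain that carries no formal charge. N4 has three bonds, and O3 has two, one to N4 and one to C5. C5 stands at an end of the chain, with three hydrogens and O3 as its four partners. The carbon-carbon double bond begins at the vinyl carbon bonded to N4. Two bonds change, and both of them end at C5, while their other ends, O3 and N4, are neighbours in the chain: C5-O3 breaks and C5-N4 forms in the same step. In the product, the new bond is C5-N4: N4 now bears four groups, the vinyl group, the hydrogen, O3 and C5, and a formal positive charge, while O3, bonded to N4 alone, bears a formal negative charge. The four groups on N4 differ, and the product is drawn as one of the two configurations at that centre. The two barriers are taken from the minimum at the reactant end of the path; one level serves throughout, B3LYP-D3(BJ)/def2-SVP in the gas phase, for geometries and harmonic frequencies too; in this class one molecule passes through the saddle point. At absolute zero the vibrations still hold energy, the zero-point energy; its change up to the saddle point corrects the electronic barrier. The electronic barrier of this step, 76.7 kcal/mol, becomes 74.9 kcal/mol with zero-point energy: the correction amounts to -1.8 kcal/mol. The class is counted over 111 steps: their median correction is -1.9 kcal/mol, and four in five of them fall between -2.2 kcal/mol and -1.4 kcal/mol; the step told here lies inside that range. The rule to carry over: electronic barrier less 1.9 kcal/mol gives the barrier with zero-point energy, within 0.5 kcal/mol for at least four in five counted steps. Here: 76.7 kcal/mol less 1.9 kcal/mol leaves 74.8 kcal/mol, against 74.9 kcal/mol computed: 0.1 kcal/mol apart, inside the margin.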